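The bonds to be made and broken stand in `Fc1cc(F)cc([C:7]([CH:2]=[C:3]=[O:4])=[O:5])c1.CO[C:10]#[CH:9]>>CO[c:10]1[o:5][c:7](-c2cc(F)cc(F)c2)[cH:2][c:3](=[O:4])[cH:9]1`: O5-C10 and C3-C9 form, and no bond breaks. Two new bonds, then, and every other change is a change of bond order.

What does the aryl reactant bring to this? It holds a chain of four heavy atoms: the ketone oxygen O5 on C7, then C2 with its one hydrogen, then the ketene carbon C3, which carries O4. C7 also bears the aryl ring, whose two fluorines stand meta to C7. That ring reaches the product with all its bonds as drawn in the reactant.

What does the other reactant bring? Two carbons joined by a triple bond: C9 carries the hydrogen, and C10 carries the methoxy group. The new bonds use both ends of this unit, C9 binding the ketene carbon C3 and C10 binding the ketone oxygen O5.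

What do these two bonds close? Walk round from O5 through C7, C2, C3, C9 and C10 and back to O5: the product holds a ring of six atoms. In that ring O5 is flanked by C7 with the aryl ring and by C10 with the methoxy group, and C3 stands opposite O5, carrying O4 as a carbonyl oxygen. No atom bears a formal charge on either side of the arrow.

Which bonds of the chain are redrawn? C7-C2 rises to a double bond. O5-C7 drops to a single bond, and C2-C3 drops to a single bond. The triple bond C10-C9 becomes a double bond.

What does it cost to reach the saddle point of this step?

Each number in a solvent rests on single points at the gas-phase geometries, in electronic energy at B3LYP-D3(BJ)/def2-SVP, and is set against the gas phase; the barrier is counted from the complex of the two partners; up to 0.5 kcal/mol counts as about the same. For this step the calculation finds a barrier of 9.1 kcal/mol in the gas phase. Acetonitrile raises the barrier by 1.3 kcal/mol in the conductor-like model and raises it by 1.2 kcal/mol in SMD. Toluene raises the barrier by 0.7 kcal/mol in the conductor-like model and raises it by 0.1 kcal/mol in SMD: the second counts as about the same as in the gas phase. Of the two solvents in the conductor-like model, acetonitrile gives the higher barrier, by 0.6 kcal/mol.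

By charge is meant the IAO charge. The labelled atoms are the ketene carbons C2 and C3 with O4, the ketone carbon C7 with O5, and the alkyne carbons C9 and C10; at them O5-C10 and C3-C9 form, and O5-C7, C7-C2, C2-C3 and C10-C9 change order. At the transition state the labelled atoms bear 0.11 e more charge, signs aside, than at the reactant end of the path. Of every 100 steps computed alike whose labelled atoms bear over 0.10 e more charge, signs aside, at the transition state, acetonitrile in the conductor-like model lowers the barrier in 62, leaves it about the same in 21 and raises it in 17: this step is one of the 17 with the higher barrier; in SMD acetonitrile raises this step's barrier.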